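Which bonds have to be made and broken in `[CH3:6][OH:9].COc1ccc([C@@H](C)[CH:4]=[O:3])cc1>>[CH2:6]=[O:9].COc1ccc([C@@H](C)[CH2:4][OH:3])cc1`? As drawn, from left to right, this step is an uncatalysed transfer of two hydrogens from an alcohol to a carbonyl group. H6-C4 forms and H9-O3 forms, while H6-C6 breaks and O9-H9 breaks. H6 passes from carbon to carbon, and H9 passes from oxygen to oxygen.

Where do the two hydrogens start? They start on methanol, `[CH3:6][OH:9]`. In this molecule C6 carries three hydrogens, H6 among them, and a single bond to O9. O9 carries H9. The two atoms that give up hydrogen are therefore bonded to each other.

Where do they arrive? They arrive on the aldehyde `COc1ccc([C@@H](C)[CH:4]=[O:3])cc1`. Its C4 carries one hydrogen, a double bond to O3, and a single bond to a stereogenic carbon. That carbon bears a methyl group, a hydrogen and a benzene ring. The ring has a methoxy group para to that carbon. The two atoms that take up hydrogen are also bonded to each other.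

What happens to the two carbon-oxygen bonds? On the methanol side, C6-O9 rises to a double bond. On the aldehyde side, C4-O3 drops to a single bond.

What is new in the products? One product is formaldehyde, `[CH2:6]=[O:9]`, in which C6 keeps two hydrogens and O9 carries none. The other is the primary alcohol `COc1ccc([C@@H](C)[CH2:4][OH:3])cc1`, in which C4 now bears two hydrogens and O3 bears the former H9. The stereogenic carbon, the methyl group and the ring stand in it as drawn in the aldehyde.

Counted from the separated molecules: electronic energies, gas phase, geometries from B3LYP-D3(BJ)/def2-SVP throughout. +1.3 kcal/mol: by so much this step's barrier moves from M06-2X/def2-TZVP, 28.8 kcal/mol, to ωB97M-V/def2-TZVP, 30.1 kcal/mol. Of its class 92 steps are computed alike: for them that move has a median of +1.3 kcal/mol, and eight of ten lie between +0.9 kcal/mol and +1.6 kcal/mol: this step lies inside that span. The barrier at M06-2X/def2-TZVP with the class's median added came within 0.4 kcal/mol of the barrier at ωB97M-V/def2-TZVP in eight of ten or more of these steps: allow for as much on a next step of the class. On this step itself 28.8 kcal/mol with the median added gives 30.1 kcal/mol, 0.0 kcal/mol from the 30.1 kcal/mol at ωB97M-V/def2-TZVP: within that allowance; taken as it is, the barrier at M06-2X/def2-TZVP misses that at ωB97M-V/def2-TZVP by 1.3 kcal/mol; this step is one of the 92 steps counted.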